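As drawn in `C[N+:10](=[CH2:7])[CH-:4]/[C:1](C)=[C:9](/Cl)[CH3:5]>>C[N:10]([CH3:7])/[CH:4]=[C:1](/C)[C:9](Cl)=[CH2:5]`, one reacting carbon, C5, is a methyl carbon on C9, which also bears the chlorine atom, and the other, C7, is a methylene carbon on N10, the atom with the formal positive charge. The step drawn here, read from left to right, is a [1,6] shift of hydrogen from a methyl group, cis to the dipole on the far carbon of the vinyl group, to the methylene end of a vinyl azomethine ylide, giving an N-methyl-1-aminodiene. The reactant `[CH2:7]=[N+:10](C)[CH-:4]/[C:1](C)=[C:9](\[CH3:5])Cl` has its formal negative charge on C4, and a methyl group sits on C1 and another on N10. The product `[CH2:5]=[C:9](Cl)/[C:1](C)=[CH:4]\[N:10](C)[CH3:7]` is a neutral molecule with no formal charges, in which C7 has become a methyl carbon and C5 a methylene end. On the product side H5-C7 is the new bond, and H5-C5 is gone. N10-C7 drops to a single bond and C9-C1 drops to a single bond. C5-C9 rises to a double bond and C1-C4 rises to a double bond. The level is B3LYP-D3(BJ)/def2-SVP in the gas phase, for geometries and harmonic frequencies too; each reaction energy is the difference between the reactant and the product, each at its lowest located minimum: what the product side has, less what the reactant side has; the class is one in which one molecule becomes another. This step's reaction energy is -21.9 kcal/mol in electronic energy and -21.1 kcal/mol with zero-point energy: a correction of +0.8 kcal/mol. Zero-point energy is what vibrations hold even at absolute zero, and the correction is its change from the reactant side to the product side; no molecule is gained or lost here, so the correction reflects stiffer or softer vibrations, not more or fewer of them. Across all classes, over 17,607 computed steps in which one molecule becomes another (none larger than 26 non-hydrogen atoms), the median correction is 0.0 kcal/mol, four in five from -0.9 kcal/mol to +1.9 kcal/mol; a step of an unknown class can go by the rule by the count of molecules: its electronic reaction energy alone, with a margin of 1.9 kcal/mol. The 127 steps counted for this class have their median correction at +1.0 kcal/mol, and four in five of the corrections lie between +0.6 kcal/mol and +1.6 kcal/mol; this step's own correction lies inside that range. The reaction energy with zero-point energy of a further step of this class is estimated as its electronic reaction energy plus 1.0 kcal/mol, the margin being 0.6 kcal/mol, and at least four in five of the counted corrections lie that near the median; it is the correction's spread that the margin measures: how accurate the reaction energy is at this level is another matter; 0.6 kcal/mol on a median correction of 1.0 kcal/mol: more than half: what the class adds for a further step is the direction of the correction more than a number. This step by the count of molecules: -21.9 kcal/mol unchanged, against -21.1 kcal/mol from the calculation, a gap of 0.8 kcal/mol, inside the count's margin of 1.9 kcal/mol. With the class known, -21.9 kcal/mol plus 1.0 kcal/mol comes to -20.9 kcal/mol, which leaves 0.2 kcal/mol to the computed -21.1 kcal/mol, inside the class's margin of 0.6 kcal/mol; on this step the class's rule is the closer of the two.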